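`[CH3:9][c:7]1ccc[cH:1][c:5]1-[n:4]1[c:2]2c(c(O[C@@H](CCOC)C(=O)Nc3ncc(cc3)C)nc[n:3]2)c[n:8]1`

The part that moves is the benzene ring carrying a methyl group, attached to the pyrazole nitrogen N4 through N4-C5. That pyrazole is fused to a pyrimidine ring, and a side chain with an ether and an amide hangs from the oxygen on the pyrimidine ring. No bond forms or breaks, and start and end are drawn alike.

`[CH3:9][c:7]1ccc[cH:1][c:5]1-[n:4]1[c:2]2c(c(O[C@@H](CCOC)C(=O)Nc3ncc(cc3)C)nc[n:3]2)c[n:8]1`

The motion is the passage of two joined aromatic rings through a common plane. Next to the axis, N8 is bare, C2 belongs to a fused ring, C1 bears a hydrogen and C7 bears a methyl group. Both geometries and energies are those of a neural network potential named OrbMol v2. At the top C2 faces C1 and N8 faces C7. Only this passage was computed, not the one that brings C2 past C7.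

Working from the drawing alone, the forecaster placed H1 against the lone pair of N3 and judged that contact mildly attractive, while the methyl on C7 met only N8, which carries no hydrogen. It took this for the easier passage, with the methyl spared the bulkier fused side. It reasoned that the pyrazole ring splays its outer angles, holding the methyl away from N8, and that the methyl hydrogens could rotate to straddle the lone pair of N8, which left a real but soft clash. Small in-plane bending of N4-C5 was expected to relieve part of that clash, and regained conjugation between the aryl ring and the electron-rich nitrogen to offset more of the strain. The ether and amide side chain was set aside as too remote to take part. The forecaster concluded that the minimum would be twisted, with the methyl out of plane, yet short of perpendicular, as conjugation and the contact from H1 to N3 both favoured partial flattening, and it judged the barrier through this plane to be low.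

Counting starts at the starting minimum, in gas-phase electronic energy. The computation yields a climb of 4.6 kcal/mol to the saddle point. One starting conformer underlies the barrier. The forecast of 2.6 kcal/mol for the barrier proved 2.0 kcal/mol too low. The potential was built to copy ωB97M-V with def2-TZVPD.

The geometry along the path comes next. The angle between the two ring planes is about 55° at the outset, 0° at the top and about 55° at the finish. The forecast of 52° for the twist at the start was about 3° too narrow. At the top the torsion C2-N4-C5-C7 comes to 180°. Where C2 passes C1, the nearest approach is N3···H1 at 2.14 Å. At the top, where N8 meets C7, N8···H9 is down to 2.52 Å. The angle C2-N4-C5 reads 130° at the top, against 128° at the outset and 128° at the finish. At the top N4-C5 reads 1.44 Å; it is 1.43 Å at the outset and 1.43 Å at the finish. End minus start is 0.0 kcal/mol, too little to call one the lower.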